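`C[C:7]#[N+:2][CH2-:5].C/[CH:1]=[CH:6]/CC#N`

Both alkene partners carry a methyl group on C1 and a second group on C6, the other end of the double bond. In the cyanomethyl member, `C/[CH:1]=[CH:6]/CC#N`, C6 bears a methylene carbon that holds the cyano group. In the propanoyl member, `C/[CH:1]=[CH:6]/C(=O)CC`, C6 bears the ketone carbonyl carbon directly. The other reactant is the same in both: `C[C:7]#[N+:2][CH2-:5]`, with C5 and C7 as its two ends. The step as drawn for the cyanomethyl member is `C[C:7]#[N+:2][CH2-:5].C/[CH:1]=[CH:6]/CC#N>>C[C:7]1=[N:2][CH2:5][C@@H:6](CC#N)[C@@H:1]1C`. The new bonds are C7-C1 and C5-C6. The group that varies therefore sits on an atom that gains a bond.

What should this one change do to the barrier? The forecaster reasoned that a cyano group one saturated carbon away from the double bond would lower the alkene's empty orbital only weakly. The forecaster judged that a carbonyl conjugated with the double bond would pull that orbital down markedly. C5 was expected to find a much better acceptor in the propanoyl partner. The forecaster concluded that the propanoyl member would have the lower barrier, and it guessed a value for the gap.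

The level is ωB97M-V/def2-TZVP//B3LYP-D3(BJ)/def2-SVP in the gas phase, the energies are given in electronic energy and a barrier is counted from the separated molecules, unless something else is named. The blind forecast that the propanoyl member would have the lower barrier holds: the barrier in electronic energy above the separated molecules at ωB97M-V/def2-TZVP//B3LYP-D3(BJ)/def2-SVP in the gas phase for the cyanomethyl member, 5.6 kcal/mol, is higher than that for the propanoyl member, 0.8 kcal/mol. The blind forecast of 4.0 kcal/mol for the gap by which the propanoyl member would lie below the other, both barriers taken in electronic energy above the separated molecules at ωB97M-V/def2-TZVP//B3LYP-D3(BJ)/def2-SVP in the gas phase, came out 0.8 kcal/mol too small, which counts as a hit.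

What does the calculation give for the change itself? From the cyanomethyl member to the propanoyl member, the barrier in electronic energy above the separated molecules at ωB97M-V/def2-TZVP//B3LYP-D3(BJ)/def2-SVP in the gas phase of the propanoyl member lies 4.8 kcal/mol below that of the cyanomethyl member. With the geometry method alone, the barrier in electronic energy above the separated molecules at B3LYP-D3(BJ)/def2-SVP in the gas phase for the cyanomethyl member, 2.7 kcal/mol, is higher than that for the propanoyl member, -2.1 kcal/mol.

Now the transition states. For these, by bond order is meant the Wiberg bond order in the IAO basis, by charge the IAO charge, at B3LYP-D3(BJ)/def2-SVP. Where on the path do they stand? The transition state is early in both members. The mean share of their change in bond order that the two forming bonds have made at the transition state of the cyanomethyl member, 24%, is larger than that at the transition state of the propanoyl member, 16%.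

How evenly do the two new bonds form? Within the cyanomethyl member, at the transition state of the cyanomethyl member, C7-C1 and C5-C6 are about equally far along. The synchronicity at the transition state of the cyanomethyl member, 0.95, is larger than that at the transition state of the propanoyl member, 0.64.

Where does the step end? The reaction energy in electronic energy between the separate, relaxed molecules of the two sides at ωB97M-V/def2-TZVP//B3LYP-D3(BJ)/def2-SVP in the gas phase for the cyanomethyl member, -77.9 kcal/mol, is lower than that for the propanoyl member, -76.0 kcal/mol.

What sits on the reacting atoms at the transition state? The two members are about the same in the charge on C7 and the charge on C5, all at the transition state. On C6, the atom that carries the varied group, the charge on C6 at the transition state of the cyanomethyl member, -0.19 e, is more positive than that at the transition state of the propanoyl member, -0.26 e. At the other alkene carbon, the charge on C1 at the transition state of the propanoyl member, -0.07 e, is more positive than that at the transition state of the cyanomethyl member, -0.13 e.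

How does the charge on C1 go with the barrier?

In this pair the lower barrier in electronic energy above the separated molecules at ωB97M-V/def2-TZVP//B3LYP-D3(BJ)/def2-SVP in the gas phase goes with the less negative charge on C1 at the transition state.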